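You begin with the bonds to be made and broken, and you read them off the atom labels of this step: `CC[NH:6][NH:2][CH2:4][CH2:5]C>>CC/[N:6]=[NH+:2]\[CH2-:4].C[CH3:5]`. A carbon-hydrogen bond forms, a carbon-carbon bond breaks, a hydrogen-nitrogen bond breaks and a nitrogen-nitrogen single bond becomes a double bond: this pattern the step shares with the other members of its class, steps that start from one molecule, all from a public data set, all recomputed alike. Of a structure only the changing bonds, and which of them have an atom in common, decide on membership; 10 non-hydrogen atoms is the largest member's size. What is the starting molecule? It is an open-chain hydrazine, two nitrogens joined by the single bond N2-N6. Look at N6: it carries an ethyl group and the hydrogen H6. Now look at N2: it carries a hydrogen of its own and a propyl chain, attached through C4, then C5, then a terminal methyl group. Which bonds change, by label? C5-H6 forms, C4-C5 breaks and N6-H6 breaks, while N2-N6 rises to a double bond. Where does H6 end up? It ends up on C5, and C5 leaves with its methyl group as ethane. What is new in the other product? N6 now bears the ethyl group and the double bond to N2, N2 bears a formal positive charge, and C4, a methylene end, bears a formal negative charge. What do the reacting atoms form at the saddle point? C4, N2, N6, H6 and C5 form a ring of five atoms. Counted from the minimum at the reactant end of the path: electronic energies, gas phase, geometries from B3LYP-D3(BJ)/def2-SVP throughout. This step's barrier is 78.6 kcal/mol at M06-2X/def2-TZVP and 78.8 kcal/mol at ωB97M-V/def2-TZVP: it moves by +0.2 kcal/mol. The 57 steps of its class computed alike show 0.0 kcal/mol in the median for that change, eight of ten between -0.5 kcal/mol and +0.4 kcal/mol: this step lies inside that span. A small median move, 0.0 kcal/mol: the allowance is what to mind; for a next step computed alike expect the barrier at ωB97M-V/def2-TZVP within 0.5 kcal/mol of its barrier at M06-2X/def2-TZVP plus the class's median: it held in eight of ten or more of these steps. This step's own barriers, 78.6 kcal/mol at M06-2X/def2-TZVP and 78.8 kcal/mol at ωB97M-V/def2-TZVP, differ by 0.2 kcal/mol; the sum with the median, 78.6 kcal/mol, is 0.2 kcal/mol off, within the allowance. The 57 steps counted include this step.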